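`N#C[C:3]1=[C:7](C#N)[C@:11]2(c3cccc(F)c3)[CH:4]=[CH:5][C@H:10]1[CH2:2][CH2:9]2`

The bridgehead carbon C11 carries a fluorophenyl group, while the bridgehead carbon C10 carries a hydrogen. C3 and C7 are joined by a double bond, and each of them carries a cyano group. C3 is bonded to C10, and C7 is bonded to C11. On the other side, C4 and C5 are joined by a double bond that bears no substituent. The methylene carbons C2 and C9 link C10 and C11 through a third bridge.

The step as drawn is `N#C[C:3]1=[C:7](C#N)[C@:11]2(c3cccc(F)c3)[CH:4]=[CH:5][C@H:10]1[CH2:2][CH2:9]2>>N#C[c:3]1[c:7](C#N)[c:11](-c2cccc(F)c2)[cH:4][cH:5][cH:10]1.[CH2:2]=[CH2:9]`. The step drawn here, read from left to right, is a retro-Diels-Alder loss of an alkene from a bicyclooctadiene to an arene. Two bonds break, C11-C9 and C10-C2. C2-C9 rises to a double bond, and C2 and C9 leave as `C=C`. The six carbons C3, C7, C11, C4, C5 and C10 stay behind as the ring of `N#Cc1cccc(-c2cccc(F)c2)c1C#N`.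

The forecaster reasoned that a bond to the quaternary C11 should be the weaker one, and that the aryl group could conjugate with the pi system developing there. From these structures one would expect C11-C9 to stretch first, with C10-C2 lagging. The forecaster concluded that the path would run in one stage, since the second bond should follow immediately once the first was largely broken. The forecaster reasoned that forming the arene would make the step strongly exothermic, and that the transition state should therefore lie early. The forecaster judged that the cyano groups and the aryl-bearing bridgehead would lower the barrier.

Here energies are given in electronic energy at B3LYP-D3(BJ)/def2-SVP in the gas phase, unless something else is named, and a barrier is counted from the minimum at the reactant end of the path. Charges are IAO charges and bond orders are Wiberg bond orders in the IAO basis.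

Take the bonds at C11 and C10: 2% into the stretch of the path in which the bonds change, the electronic energy at B3LYP-D3(BJ)/def2-SVP in the gas phase stands at 6.9 kcal/mol above the minimum at the reactant end of the path; C11-C9 is 1.74 Å long (bond order 0.86), C10-C2 is 1.61 Å long (0.92).

Where does the transition state lie? The transition state lies at 46% of the stretch of the path in which the bonds change. Returning to C11-C9 and C10-C2 at that saddle point, 46% into the stretch of the path in which the bonds change, the electronic energy at B3LYP-D3(BJ)/def2-SVP in the gas phase stands at 28.2 kcal/mol above the minimum at the reactant end of the path; C11-C9 is 2.19 Å long (bond order 0.42), C10-C2 is 2.02 Å long (0.51).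

At 46% of that stretch the path is not yet at its end: the energy there lies 33.4 kcal/mol above the minimum at the product end of the path. The calculation gives a reaction energy of -5.2 kcal/mol in electronic energy between the minima at the two ends of the path at B3LYP-D3(BJ)/def2-SVP in the gas phase.

How high is the climb? The calculation puts it at a 35.1 kcal/mol barrier in electronic energy above the minimum at the reactant end of the path at ωB97M-V/def2-TZVP//B3LYP-D3(BJ)/def2-SVP in the gas phase. Beside it stands a 28.2 kcal/mol barrier in electronic energy above the minimum at the reactant end of the path at B3LYP-D3(BJ)/def2-SVP in the gas phase. The blind forecast of 30.0 kcal/mol for the barrier in electronic energy above the minimum at the reactant end of the path at B3LYP-D3(BJ)/def2-SVP in the gas phase was 1.8 kcal/mol too high, which counts as a hit.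

As for the place of the saddle point, the blind forecast that the transition state would be early does not hold: the two breaking bonds have made 51% of their change in bond order at the transition state, on average: by that measure (under 40% early, over 60% late) it is central; where it lies on the way, in per cent of the stretch, is another measure. Bond by bond, C11-C9 reaches half of its change at 42% of the stretch of the path in which the bonds change, and C10-C2 reaches half of its change at 48% of that stretch. The blind forecast that C11-C9 would change before C10-C2 along the path has the numbers leaning in its favour: they put C11-C9 ahead, though not by enough on every measure for a firm call. For the profile as a whole, the forecast that the path would run in one stage holds: the path has a single stage.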